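The forecaster could see the two drawn structures, the list of bonds that change, and the level and medium; no energy, no length and no bond order was available to it. The reactant `[H]/[O+:7]=[C-:8]\[CH:5](C)/[C:3](N)=C\C` carries the carbon C8, drawn with a formal negative charge next to the formally positive O7, which bears a hydrogen. C8 is joined to C5, a carbon with one hydrogen, a methyl group and a bond to C3. C3 in turn bears the amino group and is doubly bonded to the next carbon of the chain. In the product `C/C=[C:3](N)\[C:8]([OH:7])=[CH:5]/C` C3 is attached to C8, C8 bears a plain hydroxyl group, and C5 has only its methyl group, its hydrogen and C8 as neighbours. Reading one drawing against the other, C8-C3 forms and C3-C5 breaks. In the same step C8-O7 drops to a single bond and C8-C5 rises to a double bond. The carbon C3 thus moves from one atom to that atom's neighbour, and C3, C5 and C8 make up a ring of three atoms at the transition state, with O7 outside it.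

The forecaster reasoned that the charged drawing of the reactant stands for a singlet carbene at C8. It reasoned that the oxygen lone pair feeds an empty orbital on that carbon, and that this orbital should still be open to attack. The forecaster mistakenly judged the migrating carbon C3 to be nucleophilic as part of an enamine, whose nucleophilic carbon is in fact the far one of the double bond, not the one that bears the amino group. On that premise, C3 bridging toward the carbene centre should, in the forecaster's view, pass through a three-centre arrangement at a cost below that expected for an alkyl or hydride shift. The forecaster argued that turning a carbene into a conjugated alkene with all valences filled would release much energy. It reasoned that this release should push the transition state toward the reactant side. The forecaster pictured C3-C5 as stretched only in part, and it pictured C3 as leaning toward C8 over a long contact.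

Geometry comes first in the calculation. The bond that must give way starts from a C3-C5 distance of 1.53 Å at the reactant end of the path, and the optimised saddle point has a C3-C5 distance of 1.74 Å at the transition state. For this breaking bond, the forecast of 1.85 Å for C3-C5 is 0.11 Å longer than the calculated value and counts as a hit. The other side of the three-membered ring is the new contact, which ends as a C8-C3 distance of 1.49 Å at the product end of the path; on the way there the saddle point shows a C8-C3 distance of 1.69 Å at the transition state. The forecast of 2.10 Å for C8-C3 is 0.41 Å longer than the calculated value.

How far each bond has come can be read from the bond orders, for which charges are IAO charges and bond orders are Wiberg bond orders in the IAO basis, at B3LYP-D3(BJ)/def2-SVP. The saddle point has C8-C3 with a bond order of 0.64 at the transition state and C3-C5 with a bond order of 0.60. The two bonds that only change their order appear as C8-O7 with a bond order of 1.13 and C8-C5 with a bond order of 1.26. Set against the two ends of the path, C8-C3 stands at 62% of its change in bond order, while C3-C5 stands at 38% of its change in bond order. In the calculation, the two forming and breaking bonds have made 50% of their change in bond order on average. On the place of the saddle point along the path, the blind forecast that the transition state would be early does not hold: the saddle point is central.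

The energies remain. Their convention is this: the level is ωB97M-V/def2-TZVP//B3LYP-D3(BJ)/def2-SVP in the gas phase and the energies are given in electronic energy, unless something else is named; a barrier is counted from the minimum at the reactant end of the path. From carbene to dienol the computed path comes with a -50.3 kcal/mol reaction energy in electronic energy between the minima at the two ends of the path at ωB97M-V/def2-TZVP//B3LYP-D3(BJ)/def2-SVP in the gas phase. The shift of C3 has a 24.3 kcal/mol barrier in electronic energy above the minimum at the reactant end of the path at ωB97M-V/def2-TZVP//B3LYP-D3(BJ)/def2-SVP in the gas phase. Concerning this height, the blind forecast of 12.0 kcal/mol for the barrier in electronic energy above the minimum at the reactant end of the path at ωB97M-V/def2-TZVP//B3LYP-D3(BJ)/def2-SVP in the gas phase lies 12.3 kcal/mol under the calculated value.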